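In the reaction as drawn, `CO[C@@H]1[C@@H](C#N)[C@@H:5]2[CH:3]=[CH:8][C@H:1]1[N:4]=[N:7]2>>CO[C@@H]1[C@@H](C#N)[CH:5]=[CH:3][CH:8]=[CH:1]1.[N:4]#[N:7]`, the ring carbon bonded to C1 carries a methoxy group and the ring carbon bonded to C5 carries a cyano group. These two substituted carbons are bonded to each other. The reactant is built on a six-membered ring of carbon atoms, and a link of two nitrogen atoms joined by a double bond runs across that ring. N4 sits on C1 and N7 sits on C5. Each of C1 and C5 carries one hydrogen and is drawn as a stereocentre. C1 is also bonded to C8 and C5 to C3, and C3 and C8 share a double bond, with one hydrogen on each and no other group. In this step C1-N4 breaks and N7-C5 breaks, and the two nitrogen atoms leave as a separate molecule, with N4-N7 rising to a triple bond. C3-C8 drops to a single bond, C1-C8 rises to a double bond and C5-C3 rises to a double bond. In the product, C1 and C5 each bear one hydrogen and no nitrogen, and neither is a stereocentre now. A card (a summary in numbers, counted over reactions of one class) of this reaction's class rests on 37 reactions that we have computed ourselves; each is, as drawn, a retro-Diels-Alder loss of dinitrogen from the bridged adduct of an azine and an alkene or allene; all of them start from the adduct of 3-methyl-1,2,4,5-tetrazine, pyridazine or a 1,2,4-triazine, and ethene, a monosubstituted alkene, an (E)-1,2-disubstituted alkene, a 1,1-disubstituted alkene or a cyclopropene; they have 9 to 12 non-hydrogen atoms in all. The level is ωB97M-V/def2-TZVP//B3LYP-D3(BJ)/def2-SVP in the gas phase, the energies are electronic, and a barrier counts from the minimum at the reactant end of the path. The card's barriers have a median of 10.0 kcal/mol; eight of ten lie between 8.8 kcal/mol and 11.4 kcal/mol. On its own members, one left out at a time, the card's estimate errs by 0.8 kcal/mol on the mean and stays within two kcal/mol for 92% of them. This reaction's own estimate, made without it, is 10.0 kcal/mol. Computed for this reaction itself, the barrier is 9.5 kcal/mol. Among the card's barriers this one lies inside the span that holds eight of ten. Estimate and calculation lie 0.5 kcal/mol apart, the estimate too high; on the mean the card errs by 0.8 kcal/mol, so this miss is the smaller. Of the two breaking bonds the card counts, in each reaction, the shorter and the longer; at the saddle point, the shorter breaking bond (C1-N4 here): between 1.79 Å and 1.82 Å in eight of ten of the card's reactions, 1.81 Å by the card's estimate, 1.81 Å in the calculation; the longer breaking bond (N7-C5 here): between 1.81 Å and 1.84 Å in eight of ten of the card's reactions, 1.83 Å by the card's estimate, 1.82 Å in the calculation.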